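`O=[C:8]([N:9]=[N+:2]=[N-:6])[CH2:7]COc1ccccc1>>[N:6]#[N:2].O=[C:8]=[N:9][CH2:7]COc1ccccc1`

`O=[C:8]([N:9]=[N+:2]=[N-:6])[CH2:7]CC(F)(F)F>>[N:6]#[N:2].O=[C:8]=[N:9][CH2:7]CC(F)(F)F`

The pair shown is made of two reactions of a single class: from left to right as drawn, a Curtius rearrangement each time.

The single change between the two structures is one group: a phenoxy group in the phenoxy member, a trifluoromethyl group in the trifluoromethyl member. The left-hand side of each reaction is one molecule, an acyl azide, in which the carbonyl carbon C8 bears the azide chain N9, N2, N6 and the methylene carbon C7. The right-hand side of each is two molecules: dinitrogen, made of N6 and N2, and an isocyanate, in which N9 stands between C8 and C7. For both members, C7-N9 is the new bond of the right-hand side. C7-C8 breaks, and N9-N2 breaks as well. C8-N9 rises to a double bond, and N2-N6, drawn double on the left-hand side, is drawn triple on the right-hand side. The changed group stands on the second methylene carbon, which is bonded to C7. On the left-hand side it therefore sits further off from the atoms whose bonds change, with that methylene carbon between it and C7. On the right-hand side the same methylene carbon lies between it and C7, and C7 carries N9.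

Lower means more negative or less positive, and a lower member is named only where the two differ by more than 1.0 kcal/mol; the four reaction energies are electronic energies, computed at B3LYP-D3(BJ)/def2-SVP; the same structures, those optimised in the gas phase, are used in both media; for both members the reaction energy is taken between the separate, relaxed molecules of the two sides, right-hand side less left-hand side.

The phenoxy member's reaction energy in the gas phase amounts to -45.3 kcal/mol, the trifluoromethyl member's to -42.4 kcal/mol; the two differ by 2.9 kcal/mol, with the phenoxy member the lower.

The phenoxy member has a reaction energy of -44.3 kcal/mol in a conductor-like polarizable continuum model of acetonitrile, the trifluoromethyl member one of -42.3 kcal/mol: the phenoxy member is lower in reaction energy by 2.0 kcal/mol.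

Run the trifluoromethyl member's reaction forwards and the phenoxy member's backwards, on paper: the energy of that exchange is the trifluoromethyl member's reaction energy less the phenoxy member's.

The shifts from the gas phase to the conductor-like model of acetonitrile are +1.0 kcal/mol (the phenoxy member) and +0.1 kcal/mol (the trifluoromethyl member): the difference goes from +2.9 kcal/mol to +2.0 kcal/mol, a change of 0.9 kcal/mol.

For 297 pairs from 203 reactions of the class, a pair's difference changes by a median of 0.4 kcal/mol, against 0.6 kcal/mol for a reaction energy alone, both as sizes; in eight pairs out of ten the change is 0.9 kcal/mol or less; 148 pairs can be ranked in the gas phase, and in the conductor-like model of acetonitrile the ranking is unchanged in 124, reversed in none and lost, as too close, in 24; this pair was itself counted.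

On a further pair from this class, carry the difference in the gas phase over unchanged; eight times out of ten the difference in the conductor-like model of acetonitrile lies within 0.9 kcal/mol of that; in 124 of the 148 ranked pairs the lower member stays the same; one reaction energy alone shifts by 0.6 kcal/mol in the median, more than the 0.4 kcal/mol of a difference but short of double; what is measured is the change of medium, not the error of the continuum model.

For this pair the rule is off by 0.9 kcal/mol, a miss within the 0.9 kcal/mol that covers eight pairs in ten; in the gas phase as in the conductor-like model of acetonitrile, the lower reaction energy belongs to the phenoxy member.

How often such an estimate holds was counted on some computed cases of the class; for further cases it may hold less often.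

With the geometries unchanged, a better level, ωB97M-V/def2-TZVP, gives gas-phase reaction energies of -54.4 kcal/mol for the phenoxy member and -50.5 kcal/mol for the trifluoromethyl member.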